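Which bonds have to be made and broken in `CC(=O)[N-:2]/[N+:5](C)=[N:1]/C.C=CC[CH:7]=[CH2:4]>>C=CC[C@@H:7]1[N:2](C(C)=O)[N:5](C)[N:1](C)[CH2:4]1`? As drawn, from left to right, this step is a 1,3-dipolar cycloaddition of an azimine to an alkene. Two bonds form, N1-C4 and N2-C7. Nothing is broken outright: N1-N5 drops to a single bond, and C4-C7 drops to a single bond.

Now take the molecules one at a time, and start with the azimine, `CC(=O)[N-:2]/[N+:5](C)=[N:1]/C`. What do you see in it? You see a chain of three nitrogens: N2, N5 and N1. The middle atom, N5, carries a methyl group and the formal positive charge. N5 is joined to N1 by a double bond and to N2 by a single bond. N1, at one end of the chain, carries a methyl group of its own. N2, at the other end, carries the formal negative charge and an acetyl group, bound through its carbonyl carbon.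

And the partner? `C=CC[CH:7]=[CH2:4]` is a chain of five carbons with two double bonds and one methylene group between them. The double bond that reacts is the one between C7 and C4. C4 is a methylene end with two hydrogens. C7 bears one hydrogen and an allyl group, the remaining three carbons of the chain. The allyl double bond stands in the product just as it stands in the reactant.

What do you have once the step is over? You have `C=CC[C@H:7]1[CH2:4][N:1](C)[N:5](C)[N:2]1C(C)=O`, with a new ring of five atoms, closed by N1-C4 and N2-C7: three nitrogens in a row and two carbons. The formal charges of the azimine are gone, and C7 is now a stereocentre, drawn with one configuration.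

Barriers from the separated molecules, in electronic energy, in the gas phase, on geometries optimised at B3LYP-D3(BJ)/def2-SVP. Between B3LYP/def2-SVP and B3LYP-D3(BJ)/def2-SVP this step's barrier moves by -9.5 kcal/mol: from 15.6 kcal/mol to 6.1 kcal/mol. Over 154 steps of the class, computed alike, that change has a median of -10.3 kcal/mol; its middle eight tenths run from -11.6 kcal/mol to -8.5 kcal/mol: this step lies inside that span. What to allow for on a next step of this class computed alike: 1.8 kcal/mol around the barrier at B3LYP/def2-SVP with the class's median added, as in eight of ten or more of these steps. This step's own sum, 5.3 kcal/mol, misses its barrier at B3LYP-D3(BJ)/def2-SVP by 0.8 kcal/mol: within the allowance.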